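`[CH:9]#[N+:4][CH2-:8].Clc1ccccc1C[C:6]#[CH:2]`

Bonds to make in this step: C9-C6 and C8-C2, as drawn in `[CH:9]#[N+:4][CH2-:8].Clc1ccccc1C[C:6]#[CH:2]>>Clc1ccccc1C[C:6]1=[CH:2][CH2:8][N:4]=[CH:9]1`. On the left, C9 is a terminal carbon with one hydrogen, triple-bonded to N4. N4 carries the formal plus charge and is also joined to C8, a methylene carbon with the formal minus charge. The partner is a terminal alkyne: C2 holds the hydrogen, and C6 holds a methylene group that leads on to a benzene ring, with a chlorine ortho to that methylene. The step drawn here, read from left to right, is a 1,3-dipolar cycloaddition of a nitrile ylide to an alkyne.

The new bonds pair C9 with C6 and C8 with C2. On the right, C9 is bonded to C6 and double-bonded to N4, C8 is a methylene carbon between N4 and C2, and C2 keeps its hydrogen while C6 keeps its methylene group and chlorinated ring. C6-C2 is drawn triple on the left and double on the right, N4-C8 is drawn single on both sides, and the formal charges are gone on the right. The drawn product has a five-membered ring with one nitrogen in it. The chlorinated ring itself is drawn alike on both sides.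

Conventions for these notes: here the level is B3LYP-D3(BJ)/def2-SVP in the gas phase, energies are told in electronic energy and a barrier is measured from the complex of the two partners, save where something else is named. Also, the bond orders are of Wiberg's kind, in the IAO basis.

Where does the transition state lie? The transition state is reached at 26% of the stretch of the path in which the bonds change. Now the distances C9-C6 and C8-C2 at that spot: the point at 26% of the stretch of the path in which the bonds change has an electronic energy at B3LYP-D3(BJ)/def2-SVP in the gas phase of 12.0 kcal/mol above the complex of the two partners, with 2.44 Å for C9-C6 (bond order 0.21), 2.45 Å for C8-C2 (0.22). How far have the bond changes come at the transition state? Judged by how far the bond changes have come at the transition state, 20% on average (under 40% early, over 60% late), the transition state is early; the per cent of the stretch says where it lies on the way, which is another measure. How high is the barrier? The calculation gives a 12.0 kcal/mol barrier in electronic energy above the complex of the two partners at B3LYP-D3(BJ)/def2-SVP in the gas phase, next to a 12.9 kcal/mol barrier in electronic energy above the complex of the two partners at ωB97M-V/def2-TZVP//B3LYP-D3(BJ)/def2-SVP in the gas phase. The path runs in one stage.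

Now back to C9-C6 and C8-C2, at a point beyond the transition state: the point at 96% of the stretch of the path in which the bonds change has an electronic energy at B3LYP-D3(BJ)/def2-SVP in the gas phase of 71.8 kcal/mol below the complex of the two partners, with 1.61 Å for C9-C6 (bond order 1.00), 1.66 Å for C8-C2 (0.97). The point at 96% of that stretch is not the path's end: its energy stands 14.3 kcal/mol above the minimum at the product end of the path. The step comes to a reaction energy of -86.1 kcal/mol in electronic energy between the minima at the two ends of the path at B3LYP-D3(BJ)/def2-SVP in the gas phase.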